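`N#Cc1cccc(-c2ccc([C:3]3=[CH:6][C:10](=[O:2])[C:4](=[O:5])[O:7]3)cc2)c1`

A: Start with the ring. The reactant has a five-membered ring. C4 carries O5 as a carbonyl group and sits between the ring oxygen O7 and C10, and C10 carries O2 as a second carbonyl group. Next to O7 stands C3, which bears the aryl group with its distal cyano group and is joined by a double bond to C6.

B: What is drawn to happen?

A: The step is `N#Cc1cccc(-c2ccc([C:3]3=[CH:6][C:10](=[O:2])[C:4](=[O:5])[O:7]3)cc2)c1>>N#Cc1cccc(-c2ccc([C:3]([CH:6]=[C:10]=[O:2])=[O:7])cc2)c1.[C-:4]#[O+:5]`. The step drawn here, read from left to right, is a loss of carbon monoxide from a furan-2,3-dione to an alpha-oxoketene.

B: Which bonds go?

A: O7-C4 breaks and C4-C10 breaks. C4 leaves with O5 as carbon monoxide.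

B: What would one expect from the structures alone?

A: The forecaster reasoned that C4-C10 was the weakest link of the ring, since it joins two carbonyl carbons. It argued that O7-C4 would resist stretching longer, since lone-pair donation from oxygen would give it partial double-bond character. C4-C10 should therefore change before O7-C4.

B: And the shape of the path?

A: The forecaster pictured a single concerted transition state with no intermediate. It expected the cost of trading a stable cyclic dione for a reactive ketene to push the transition state toward the product side, and it reasoned that the strength of the new carbon monoxide triple bond would hold it at a central position. The forecaster reasoned that this loss would need heating, and it guessed a figure for the barrier.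

B: Then to the calculation. On what terms do we read it?

A: Barriers are counted from the minimum at the reactant end of the path; unless something else is named they are given in electronic energy, in the gas phase, at B3LYP-D3(BJ)/def2-SVP. Bond orders are Wiberg bond orders in the IAO basis.

B: Where do O7-C4 and C4-C10 stand on the way up?

A: At 23% of the stretch of the path in which the bonds change the electronic energy at B3LYP-D3(BJ)/def2-SVP in the gas phase is 20.5 kcal/mol above the minimum at the reactant end of the path, with O7-C4 at 1.79 Å (bond order 0.53), C4-C10 at 1.76 Å (0.70).

B: Where does the transition state lie?

A: The transition state lies at 49% of the stretch of the path in which the bonds change. As to its character, the blind forecast that the transition state would be central does not hold: judged by how far the bond changes have come, the transition state is late.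

B: How high is it?

A: The calculation gives a barrier in electronic energy above the minimum at the reactant end of the path at B3LYP-D3(BJ)/def2-SVP in the gas phase that comes to 28.3 kcal/mol. Beside it stands a barrier in electronic energy above the minimum at the reactant end of the path at ωB97M-V/def2-TZVP//B3LYP-D3(BJ)/def2-SVP in the gas phase that comes to 27.9 kcal/mol. On the height, the blind forecast of 32.0 kcal/mol for the barrier in electronic energy above the minimum at the reactant end of the path at B3LYP-D3(BJ)/def2-SVP in the gas phase lies 3.7 kcal/mol over the calculated value.

B: Does the path have any intermediate stop?

A: The blind forecast that the path would run in one stage holds: the path has a single stage.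

B: Do O7-C4 and C4-C10 change together or one after the other?

A: The forecast that C4-C10 would change before O7-C4 along the path does not hold: along the path C4-C10 lags behind O7-C4. O7-C4 is half changed at 26% of the stretch of the path in which the bonds change. C4-C10 is half changed at 43% of that stretch.

B: And O7-C4 and C4-C10 toward the close of the stretch?

A: At 98% of the stretch of the path in which the bonds change the electronic energy at B3LYP-D3(BJ)/def2-SVP in the gas phase is 23.4 kcal/mol above the minimum at the reactant end of the path, with O7-C4 at 2.47 Å (bond order 0.07), C4-C10 at 2.70 Å (0.05). The point at 98% of that stretch is not the path's end: its energy stands 4.4 kcal/mol above the minimum at the product end of the path. The step comes with a reaction energy in electronic energy between the minima at the two ends of the path at B3LYP-D3(BJ)/def2-SVP in the gas phase that comes to 19.0 kcal/mol.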